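`COC(=O)[C:5]1=[C:4](C(F)F)[C@@H:8]2O[C@H:6]1[CH:3]=[CH:7]2`

Start with what you can read off the drawing: an ester group on C5, a difluoromethyl group on C4, and hydrogen alone on C3, C6, C7 and C8: `COC(=O)[C:5]1=[C:4](C(F)F)[C@@H:8]2O[C@H:6]1[CH:3]=[CH:7]2>>COC(=O)[c:5]1[c:4](C(F)F)[cH:8]o[cH:6]1.[CH:7]#[CH:3]`. As drawn, from left to right, this step is a retro-Diels-Alder loss of an alkyne from a 7-oxanorbornadiene to a furan.

What is the reactant, then? Six carbons, C3, C7, C8, C4, C5 and C6, make a six-membered ring, and one oxygen bridges C6 and C8, the two bridgehead carbons. That oxygen also closes two five-membered rings, one through C4 and C5, the other through C3 and C7. Where are the double bonds? There are two, C4-C5 and C3-C7. C4-C5 carries both substituents, one on each carbon: the methyl ester on C5, and on C4 the difluoromethyl group, whose carbon bears two fluorines and one hydrogen. C3-C7 carries one hydrogen on each carbon. Now look at the bridgeheads. Each bears one hydrogen and the oxygen; C8 is bonded to C4 and C7, and C6 to C5 and C3.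

Which bonds change? Two bonds break, C8-C7 and C6-C3. C8-C4 and C5-C6 each rise to a double bond, and C4-C5 drops to a single bond. C3-C7 rises to a triple bond, and these two carbons leave as acetylene, with one hydrogen on each end. And what is new in the other product? The furan ring, five atoms: the oxygen, C8, C4, C5 and C6, with hydrogen on C6 and C8 and both substituents still in place.

Electronic energies in the gas phase, barriers from the reactant at its lowest located minimum; both levels on geometries from B3LYP-D3(BJ)/def2-SVP. The barrier of this step: 36.9 kcal/mol at B3LYP-D3(BJ)/def2-SVP; 35.8 kcal/mol at B3LYP-D3(BJ)/def2-TZVP; the move, -1.1 kcal/mol. In its class, 153 steps computed alike, the same change comes to -1.6 kcal/mol in the median and to between -2.4 kcal/mol and -1.2 kcal/mol in eight of ten: this step lies over the upper end of that span. Add the class's median to a barrier at B3LYP-D3(BJ)/def2-SVP: in eight of ten or more of these steps the sum lay within 0.8 kcal/mol of the barrier at B3LYP-D3(BJ)/def2-TZVP; on a next step of the class allow for as much. On this step itself 36.9 kcal/mol with the median added gives 35.3 kcal/mol, 0.5 kcal/mol from the 35.8 kcal/mol at B3LYP-D3(BJ)/def2-TZVP: within that allowance.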